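The forecaster could see the structures and the bonds that change, and it knew the level and the medium. It could see no number of the calculation, neither an energy nor a length. The step before it was this: `CC(=O)c1ccc([C@@H:9]([C:8]#[CH:7])[O:6][CH:3]=[CH2:4])cc1>>CC(=O)c1ccc([CH:9]=[C:8]=[CH:7][CH2:4][CH:3]=[O:6])cc1`

Reading the drawing takes a moment. The reactant `[CH:7]#[C:8][C@@H:9]([O:6][CH:3]=[CH2:4])c1ccc(C(C)=O)cc1` carries a benzene ring with an acetyl group on it. Para to that group stands C9, which holds a hydrogen, the oxygen O6 and the alkyne carbon C8. C8 is triple-bonded to the terminal carbon C7. O6 leads on to a vinyl group, in which C3 is double-bonded to the methylene end C4. In the product `CC(=O)c1ccc([CH:9]=[C:8]=[CH:7][CH2:4][CH:3]=[O:6])cc1` the aryl ring is attached to the allene C9, C8, C7. C7 is joined to the methylene carbon C4, and C4 is joined to the aldehyde carbon C3, with O6 as its carbonyl oxygen. C4-C7 forms and O6-C9 breaks. The reacting atoms form a ring of six atoms: O6, C3, C4, C7, C8 and C9.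

As drawn, from left to right, this step is a propargyl Claisen-type [3,3]-sigmatropic rearrangement to an allene.

In the computed transition state, the group on the carbon losing its bond to oxygen is pseudo-axial: seen along the breaking bond, it lies nearer than that carbon's hydrogen to the carbon beyond the oxygen; the pseudo-equatorial arrangement was not computed, so this barrier is that of the pseudo-axial arrangement alone and is not shown to be the reaction's lowest.

What could be reasoned about the barrier from the drawing alone? The forecaster reasoned that breaking the benzylic bond O6-C9 should place some positive character on C9 and negative character on oxygen. It thought the aryl ring could delocalize that benzylic character. The forecaster expected the acetyl group to dampen this help somewhat. It reasoned that the help should still pull the barrier slightly toward the lower end for rearrangements of this family. The forecaster guessed one figure for the barrier on that reasoning.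

What shape should the saddle point have? The forecaster expected a transition state somewhat looser on the breaking side than in the parent unsubstituted case. It guessed one length for the forming C4-C7 and one for the breaking O6-C9. The forecaster judged that these lengths would place the transition state roughly midway along the path. It concluded that the transition state would be central.

How high is the climb? The level is ωB97X-D/def2-TZVP//B3LYP-D3(BJ)/def2-SVP in the gas phase, the energies are given in free energy (harmonic, 1 M) and a barrier is counted from the minimum at the reactant end of the path, unless something else is named. The calculation arrives at a 28.7 kcal/mol barrier at ωB97X-D/def2-TZVP//B3LYP-D3(BJ)/def2-SVP in the gas phase, in free energy (harmonic, 1 M), above the minimum at the reactant end of the path. The blind forecast of 27.0 kcal/mol for the barrier in free energy (harmonic, 1 M) above the minimum at the reactant end of the path at ωB97X-D/def2-TZVP//B3LYP-D3(BJ)/def2-SVP in the gas phase turned out 1.7 kcal/mol too low, which counts as a hit. Next comes a -28.9 kcal/mol reaction energy at ωB97X-D/def2-TZVP//B3LYP-D3(BJ)/def2-SVP in the gas phase, in free energy (harmonic, 1 M), between the minima at the two ends of the path.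

How long are the two bonds at the saddle point? The new bond comes up for inspection now. On the forming side the computed path has C4-C7 measuring 1.51 Å at the product end of the path and C4-C7 measuring 2.44 Å at the transition state. The forecast of 2.25 Å for C4-C7 turned out 0.19 Å too short.

The bond that is lost is the next question. On the breaking side stand O6-C9 measuring 1.43 Å at the reactant end of the path and O6-C9 measuring 1.89 Å at the transition state. The forecast of 1.98 Å for O6-C9 turned out 0.09 Å too long, which counts as a hit.

What moves as the molecule crosses the saddle point? The optimised structure has a single imaginary frequency of 405i cm-1. Of the stretching of the two forming and breaking bonds in the imaginary mode, C4-C7 makes up 47%.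

How far have the bonds come by that point? By bond order is meant the Wiberg bond order in the IAO basis, by charge the IAO charge, at B3LYP-D3(BJ)/def2-SVP. The saddle point has C4-C7 with a bond order of 0.23 at the transition state and O6-C9 with a bond order of 0.44. On the oxygen side of the ring the same structure has C3-O6 with a bond order of 1.35 and C4-C3 with a bond order of 1.58. On the alkyne side it has C9-C8 with a bond order of 1.29 and C8-C7 with a bond order of 2.56.

Each of the two drawn changes can now be set against its own whole course. For the new bond, C4-C7 has made 23% of its change in bond order. On the breaking side, O6-C9 has made 53% of its change in bond order. O6-C9 is further along than C4-C7 at the transition state, and the step has a synchronicity of 0.60 at the transition state.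

In how many stages does the path run? Along the path the bonds change in one stage.

There remains the place of the saddle point along that path. The two forming and breaking bonds have made 38% of their change in bond order on average at the transition state. The blind forecast that the transition state would be central does not hold: the transition state is early.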